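The bonds to be made and changed can be read from `Cl[C:4]#[N+:6][O-:9].COC(=O)[C:8]1=[CH:7]CCC1=O>>COC(=O)[C@@:8]12C(=O)CC[C@@H:7]1[C:4](Cl)=[N:6][O:9]2`. Two new bonds form, C4-C7 and O9-C8. C4-N6, a triple bond as drawn, drops to a double bond, and C7-C8, a double bond as drawn, drops to a single bond. No atom leaves, and every atom of both partners ends up in one molecule.

What does each partner bring? The nitrile oxide is a chain of three atoms. C4 carries the chlorine and is triply bonded to N6, N6 carries the formal plus charge, and O9 at the other end carries the formal minus charge. The second partner has a ring of five carbon atoms. C8 in that ring bears the ester group and is bonded to the ketone carbon, while C7 bears one hydrogen and is bonded to a methylene group.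

Which end of the chain meets which ring carbon? As drawn, the carbon end C4 is joined to C7, the ring carbon with the hydrogen. The oxygen end O9 is joined to C8, the ring carbon with the ester group.

What stands at the end of the step? The product has a new five-membered ring of C4, N6, O9, C8 and C7. This ring shares the C7-C8 bond with the old carbon ring, so the product is bicyclic. C4 keeps its chlorine, N6 has a double bond to C4 and a single bond to O9, and C8 now carries four groups other than hydrogen. The ketone and the ester group stay as drawn.

What does the saddle point look like? At the transition state the reacting atoms form a ring of five atoms, and a carbonyl group conjugated with the reacting C7-C8 double bond lies s-cis to that bond. C4-C7 and O9-C8 form in the same step.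

How high is the barrier of this step?

Each number in a solvent rests on single points at the gas-phase geometries, in electronic energy at B3LYP-D3(BJ)/def2-SVP, and is set against the gas phase; the barrier is counted from the complex of the two partners; up to 0.5 kcal/mol counts as about the same. The calculation gives a barrier of 8.7 kcal/mol in the gas phase.

In the conductor-like model acetonitrile lowers the barrier by 0.5 kcal/mol and toluene lowers it by 0.3 kcal/mol: both count as about the same as in the gas phase. In SMD acetonitrile lowers the barrier by 0.7 kcal/mol and toluene lowers it by 0.1 kcal/mol: the second counts as about the same as in the gas phase. For each solvent the two continuum models, the conductor-like one and SMD, give barriers within 0.5 kcal/mol of each other.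

The charges are IAO charges. The labelled atoms are C4, N6 and O9 of the nitrile oxide and C7 and C8 of the ring, and at them C4-C7 and O9-C8 form, C4-N6 drops to a double bond and C7-C8 drops to a single bond. Signs aside, the labelled atoms bear 0.21 e less charge at the transition state than at the reactant end of the path. In every 100 steps computed alike whose labelled atoms bear over 0.10 e less charge, signs aside, at the transition state, acetonitrile in the conductor-like model lowers the barrier in 31, raises it in 32 and leaves it about the same in 37: this step belongs to the 37 with about the same barrier; in SMD acetonitrile lowers this step's barrier.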